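What could the forecaster see, and what was hidden from it? It saw the reactant `C=C(/C=C\C)C(C)C`, the product `C=C/C=C(\C)C(C)C`, the atoms that react and the bonds that change. It saw no energy, no length and no bond order. The whole step, with labels, is `CC(C)[C:4](=[CH2:1])/[CH:7]=[CH:2]\[CH3:5]>>CC(C)/[C:4]([CH3:1])=[CH:7]/[CH:2]=[CH2:5]`.

What do the drawings alone settle? H5 starts on the methyl carbon C5 and ends on the methylene carbon C1. H5-C5 breaks and H5-C1 forms. Between the two carbons lies the chain C2, C7, C4. C5-C2 rises to a double bond, and C2-C7 drops to a single bond. C7-C4 rises to a double bond, and C4-C1 drops to a single bond. An isopropyl group stands on C4 and takes no part in any of these changes.

How did the forecast go on from there? The forecaster pictured the hydrogen passing from one carbon to the other in a cyclic arrangement while the double bonds shift. It reasoned that a bridging hydrogen should leave both of its partial bonds stretched beyond a normal bond to hydrogen. The forecaster thought the barrier should be that of the unsubstituted skeleton, because bending the hydrogen into the bridge and giving up part of the double bonding would be only partly repaid by cyclic delocalisation. In the forecaster's view the isopropyl group would count as a spectator. The forecaster judged the product to be somewhat the more stable side, so it expected the saddle point to lean slightly toward the reactant. The breaking bond should then be a little shorter than the forming one, and the geometry should stay close to symmetric. The guessed look of the transition state was central.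

What has to be known before anything else? Where the hydrogen sits. It starts with H5-C5 at 1.10 Å at the reactant end of the path. At the saddle point the optimised structure has H5-C1 at 1.44 Å at the transition state. On this forming bond, the forecast of 1.45 Å for H5-C1 was 0.01 Å too long, which counts as a hit. And the bond that is being given up? The same structure shows H5-C5 at 1.43 Å. The forecast of 1.41 Å for H5-C5 was 0.02 Å too short, which counts as a hit.

Lengths are one measure; how much bonding stands behind them? A convention is needed here: charges are IAO charges and bond orders are Wiberg bond orders in the IAO basis, at B3LYP-D3(BJ)/def2-SVP. The hydrogen is found with H5-C1 with a bond order of 0.46 at the transition state and H5-C5 with a bond order of 0.47. What of the carbon chain? Along it the calculation finds C5-C2 with a bond order of 1.38, C2-C7 with a bond order of 1.47 and C7-C4 with a bond order of 1.42. The remaining link is C4-C1 with a bond order of 1.37. How far has each bond to hydrogen come on its own scale? H5-C1 has covered 48% of the way to its product bond order, and H5-C5 has covered 51% of the way to its product bond order. As a measure over all the changing bonds, the analysis yields a synchronicity of 0.97 at the transition state. Does the hydrogen carry charge while it moves? It bears 0.14 e on H5 at the reactant end of the path and 0.15 e on H5 at the transition state. Where on the path, then, does the saddle point lie? The blind forecast that the transition state would be central holds: this is a central transition state.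

How high is it? An energy needs its convention stated: unless something else is named, an energy here is an electronic energy at PBE0-D3(BJ)/def2-TZVP on geometries from B3LYP-D3(BJ)/def2-SVP in the gas phase, and a barrier is counted from the minimum at the reactant end of the path. The two ends of the path are separated by a reaction energy of 0.3 kcal/mol in electronic energy between the minima at the two ends of the path at PBE0-D3(BJ)/def2-TZVP//B3LYP-D3(BJ)/def2-SVP in the gas phase. The climb to the saddle point comes out as a 32.5 kcal/mol barrier in electronic energy above the minimum at the reactant end of the path at PBE0-D3(BJ)/def2-TZVP//B3LYP-D3(BJ)/def2-SVP in the gas phase. As to that height, the blind forecast of 35.0 kcal/mol for the barrier in electronic energy above the minimum at the reactant end of the path at PBE0-D3(BJ)/def2-TZVP//B3LYP-D3(BJ)/def2-SVP in the gas phase was 2.5 kcal/mol too high.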